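On seeing `N[C:2]1=[C:8](O)[C:4](=[O:1])[CH2:6]O1` and `N[C:2]1([C:8](O)=[C:4]=[O:1])O[CH2:6]1`, the forecaster thought of a shift of a saturated carbon from one ring atom to another. The drawn structures say what has to happen. The methylene carbon C6 sits between the ring oxygen and the carbonyl carbon C4. C6-C4 breaks and C6-C2 forms, so the ring of five atoms gives way to a ring of three atoms made of C2, C6 and the oxygen. C4 keeps only C8 and O1 as neighbours.

What would such a saddle point look like? The forecaster reasoned that the product side should be costly, and it reasoned that the saddle point should therefore come late. The forecaster pictured C6 bridging C2 and C4, with both partial bonds expected in a common range of lengths. Lateness, it reasoned, should put the forming bond toward the short end of that range and the breaking bond toward the long end. How high would the climb be? The forecaster judged that an uncatalysed shift of this kind should be very demanding, and it guessed a value in the middle of the span it had in mind.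

Now to what has to be known, item by item. What is the shape of the saddle point? The reacting atoms C2, C8, C4 and C6 form a ring of four atoms there, and the stationary point carries a single imaginary frequency of 540i cm-1. Which motion does that mode describe? In it, C6-C2 makes up 52% of the stretching of the two forming and breaking bonds in the imaginary mode, and C6-C4 makes up 48% of the stretching of the two forming and breaking bonds in the imaginary mode.

How close has C6 come to C2? The optimised structure has C6-C2 measuring 1.78 Å at the transition state, to be set beside C6-C2 measuring 1.47 Å at the product end of the path. On this distance, the blind forecast of 1.80 Å for C6-C2 at the transition state was 0.02 Å too long, which counts as a hit.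

How far has C6 moved from C4? The starting structure shows C6-C4 measuring 1.53 Å at the reactant end of the path, and the saddle point shows C6-C4 measuring 2.27 Å at the transition state. The forecast of 2.05 Å for C6-C4 was 0.22 Å too short.

Lengths alone do not tell how much bonding is left, and a second measure is needed. A word on definitions: bond orders are Wiberg bond orders in the IAO basis and charges are IAO charges. The two bonds at C6 come out with a C6-C2 bond order of 0.50 at the transition state and a C6-C4 bond order of 0.25. What of the atoms that stay bonded? The hinge at C8 has a C2-C8 bond order of 1.05 and a C8-C4 bond order of 1.50, while the carbonyl has a C4-O1 bond order of 1.92. Expressed as progress, C6-C2 stands at 51% of its change in bond order, and C6-C4 stands at 74% of its change in bond order. For the pair, the two forming and breaking bonds have made 63% of their change in bond order on average. Does the path hold any pause? According to the calculation, along the path the bonds change in one stage. As for where the saddle point lies on the way, the blind forecast that the transition state would be late holds: the transition state is late.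

Does charge gather on the migrating carbon? C6 carries a charge of -0.09 e on C6 at the reactant end of the path and a charge of -0.20 e on C6 at the transition state.

What remains is the energy, and a convention must come with it: what follows is electronic energy at B3LYP-D3(BJ)/def2-SVP in the gas phase wherever nothing else is named, with each barrier counted from the minimum at the reactant end of the path. Where does the path end? The two minima are separated by a reaction energy in electronic energy between the minima at the two ends of the path at B3LYP-D3(BJ)/def2-SVP in the gas phase that comes to 54.9 kcal/mol. Does the height of the climb depend on the functional? One check yields a barrier in electronic energy above the minimum at the reactant end of the path at M06-2X/def2-TZVP//B3LYP-D3(BJ)/def2-SVP in the gas phase that comes to 78.9 kcal/mol. A second yields a barrier in electronic energy above the minimum at the reactant end of the path at ωB97M-V/def2-TZVP//B3LYP-D3(BJ)/def2-SVP in the gas phase that comes to 79.1 kcal/mol. At the level of the geometries the saddle point stands at a barrier in electronic energy above the minimum at the reactant end of the path at B3LYP-D3(BJ)/def2-SVP in the gas phase that comes to 79.4 kcal/mol. On that height, the blind forecast of 55.0 kcal/mol for the barrier in electronic energy above the minimum at the reactant end of the path at B3LYP-D3(BJ)/def2-SVP in the gas phase was 24.4 kcal/mol too low.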